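`CC(=O)OC[C:6]1([N+:2](C)(C)[O-:8])CC[CH2:9]1`

Three bonds are at stake here, H9-O8, H9-C9 and C6-N2, and you read what happens to each from the drawing: `CC(=O)OC[C:6]1([N+:2](C)(C)[O-:8])CC[CH2:9]1>>CC(=O)OC[C:6]1=[CH:9]CC1.C[N:2](C)[OH:8]`. As drawn, from left to right, this step is a Cope elimination.

What do you start from? You have a four-membered carbon ring in which C6 carries two substituents: a methylene group bearing the acetate ester, and N2. N2 holds two methyl groups and O8, with a formal plus charge on N2 and a formal minus charge on O8. Next to C6 in the ring stands C9, a methylene carbon, and H9 is one of its two hydrogens.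

Where does H9 go? H9-C9 breaks and H9-O8 forms, which puts this hydrogen on the oxygen that N2 carries. C6-N2 breaks as well. What is new in the products? C9-C6 rises to a double bond, giving the cyclobutene `CC(=O)OC[C:6]1=[CH:9]CC1`, in which C9 bears one hydrogen. The other product, `C[N:2](C)[OH:8]`, is a neutral hydroxylamine: N2 has its two methyl groups and O8, and O8 now bears the former H9.

Geometries from B3LYP-D3(BJ)/def2-SVP; on them electronic energies in the gas phase, barriers from the reactant at its lowest located minimum. At M06-2X/def2-TZVP this step's barrier is 32.1 kcal/mol, at ωB97M-V/def2-TZVP 31.3 kcal/mol: a move by -0.8 kcal/mol. Over 81 steps of the class, computed alike, that change has a median of -0.7 kcal/mol; its middle eight tenths run from -1.0 kcal/mol to 0.0 kcal/mol: this step lies inside that span. For a next step computed alike, put the ωB97M-V/def2-TZVP barrier at the M06-2X/def2-TZVP barrier plus the class's median, allowance 0.7 kcal/mol: it held in eight of ten or more of these steps. Left as they are, this step's two barriers are 0.8 kcal/mol apart; the class's median added gives a sum of 31.4 kcal/mol, 0.1 kcal/mol away: within the allowance. This step is itself among the 81 steps counted.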